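Question: how high is the barrier of this step, and how does the answer depend on the kind of energy and on the point from which the count starts?

The sulfide `C1CCSC1` is a five-membered ring of four carbons and one sulfur. Its sulfur has a methylene group of the ring on each side and carries no further group. The alkyl halide `CC(C)Br` has a central carbon that bears one hydrogen, two methyl groups and a bromine. Drawn with labels on the reacting atoms, the reaction is `C1CC[S:9]C1.C[CH:6](C)[Br:4]>>C[CH:6](C)[S+:9]1CCCC1.[Br-:4]`. As drawn, from left to right, this step is a bimolecular alkylation of a sulfide by an alkyl halide to a sulfonium salt. S9-C6 forms and C6-Br4 breaks. S9 ends with a formal positive charge, and Br4 leaves as bromide.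

From the structures alone, the forecaster pictured S9 attacking C6 from the side opposite Br4. The forecaster reasoned that the two methyl groups on C6 would raise the barrier. It judged bromide a good leaving group and sulfur a soft nucleophile well matched to a soft carbon, and it expected both to hold the barrier back. The forecaster thought the ring would tie back its two arms, and that S9 would stay accessible. The polar continuum should stabilise the transition state as charge separates, the forecaster argued. For the whole step, the forecaster reasoned that strong solvation of the ions would largely pay for the charge separation. It judged the new sulfur-carbon bond to a secondary carbon weaker than the carbon-bromine bond lost, and it thought a sulfonium inherently high in energy. The forecaster concluded that the step should be uphill in electronic energy.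

For the numbers that now enter, the level is ωB97M-V/def2-TZVP//B3LYP-D3(BJ)/ma-def2-SVP (with p functions on hydrogen) in a conductor-like polarizable continuum model of acetonitrile and the energies are given in electronic energy, unless something else is named; a barrier is counted from the separated molecules; the geometries were optimised in that medium too. The calculation finds a barrier in electronic energy above the separated molecules at ωB97M-V/def2-TZVP//B3LYP-D3(BJ)/ma-def2-SVP (with p functions on hydrogen) in a conductor-like polarizable continuum model of acetonitrile that comes to 18.3 kcal/mol. The blind forecast of 22.0 kcal/mol for the barrier in electronic energy above the separated molecules at ωB97M-V/def2-TZVP//B3LYP-D3(BJ)/ma-def2-SVP (with p functions on hydrogen) in a conductor-like polarizable continuum model of acetonitrile was 3.7 kcal/mol too high.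

The kinds of energy come next, one at a time. Vibrations enter first, with a barrier in electronic energy with zero-point energy above the separated molecules at ωB97M-V/def2-TZVP//B3LYP-D3(BJ)/ma-def2-SVP (with p functions on hydrogen) in a conductor-like polarizable continuum model of acetonitrile that comes to 18.0 kcal/mol. Thermal terms then bring a barrier in enthalpy above the separated molecules at ωB97M-V/def2-TZVP//B3LYP-D3(BJ)/ma-def2-SVP (with p functions on hydrogen) in a conductor-like polarizable continuum model of acetonitrile that comes to 18.5 kcal/mol. The free energy of activation is the free energy of the transition state minus that of the starting molecules, at a chosen temperature and standard state. The harmonic treatment arrives at a barrier in free energy (harmonic, 1 atm) above the separated molecules at ωB97M-V/def2-TZVP//B3LYP-D3(BJ)/ma-def2-SVP (with p functions on hydrogen) in a conductor-like polarizable continuum model of acetonitrile that comes to 27.8 kcal/mol. Treating the low modes after Grimme leads to a barrier in free energy (low modes after Grimme, 1 atm) above the separated molecules at ωB97M-V/def2-TZVP//B3LYP-D3(BJ)/ma-def2-SVP (with p functions on hydrogen) in a conductor-like polarizable continuum model of acetonitrile that comes to 29.2 kcal/mol. The standard state is the remaining choice, and the harmonic treatment then offers a barrier in free energy (harmonic, 1 M) above the separated molecules at ωB97M-V/def2-TZVP//B3LYP-D3(BJ)/ma-def2-SVP (with p functions on hydrogen) in a conductor-like polarizable continuum model of acetonitrile that comes to 25.9 kcal/mol. With the low modes after Grimme, that standard state delivers a barrier in free energy (low modes after Grimme, 1 M) above the separated molecules at ωB97M-V/def2-TZVP//B3LYP-D3(BJ)/ma-def2-SVP (with p functions on hydrogen) in a conductor-like polarizable continuum model of acetonitrile that comes to 27.3 kcal/mol.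

All of these figures start from the separated molecules. The other zero is the complex of the two partners, the minimum at the reactant end of the path. From this minimum the calculation reports a barrier in electronic energy above the complex of the two partners at ωB97M-V/def2-TZVP//B3LYP-D3(BJ)/ma-def2-SVP (with p functions on hydrogen) in a conductor-like polarizable continuum model of acetonitrile that comes to 21.3 kcal/mol. The same start in free energy yields a barrier in free energy (harmonic, 1 M) above the complex of the two partners at ωB97M-V/def2-TZVP//B3LYP-D3(BJ)/ma-def2-SVP (with p functions on hydrogen) in a conductor-like polarizable continuum model of acetonitrile that comes to 22.4 kcal/mol.

The gap between the two zeros is a question of its own. Counted from the complex of the two partners the barrier in electronic energy at B3LYP-D3(BJ)/ma-def2-SVP (with p functions on hydrogen) in a conductor-like polarizable continuum model of acetonitrile is 4.1 kcal/mol higher than counted from the separated molecules. One caution: in a basis of this size each partner borrows the other's basis functions once the two are close, which lowers the complex and the transition state by a few kcal/mol against the separated molecules (basis-set superposition).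

Where does the step lead? The path has a reaction energy of -10.4 kcal/mol in electronic energy between the minima at the two ends of the path at ωB97M-V/def2-TZVP//B3LYP-D3(BJ)/ma-def2-SVP (with p functions on hydrogen) in a conductor-like polarizable continuum model of acetonitrile. It also has a reaction energy of -10.3 kcal/mol in electronic energy between the minima at the two ends of the path at B3LYP-D3(BJ)/ma-def2-SVP (with p functions on hydrogen) in a conductor-like polarizable continuum model of acetonitrile. The step has a reaction energy of -7.2 kcal/mol in electronic energy between the separate, relaxed molecules of the two sides at ωB97M-V/def2-TZVP//B3LYP-D3(BJ)/ma-def2-SVP (with p functions on hydrogen) in a conductor-like polarizable continuum model of acetonitrile. The blind forecast of 6.0 kcal/mol for the reaction energy in electronic energy between the separate, relaxed molecules of the two sides at ωB97M-V/def2-TZVP//B3LYP-D3(BJ)/ma-def2-SVP (with p functions on hydrogen) in a conductor-like polarizable continuum model of acetonitrile was 13.2 kcal/mol too high.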